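On the left of `CC(C)[C:1]#[N+:5][O-:8].C/[CH:6]=[N:7]/C>>CC(C)[C:1]1=[N:5][O:8][C@H:6](C)[N:7]1C`, an isopropyl group sits on C1 of the nitrile oxide, and the imine carries a methyl group on its carbon C6 and another on its nitrogen N7, with one hydrogen also on C6. As drawn, from left to right, this step is a 1,3-dipolar cycloaddition of a nitrile oxide to an imine. In the nitrile oxide, C1 is triply bonded to N5, N5 bears the formal positive charge, and O8, at the end of the chain, bears the formal negative charge. The imine brings a double bond between C6 and N7. On the product side stands a single molecule with no formal charges, a five-membered ring made of C1, N5, O8, C6 and N7. Two bonds are new: C1-N7 forms between the nitrile oxide carbon and the imine nitrogen, and O8-C6 forms between the oxygen and the imine carbon. N7-C6 drops to a single bond. C1-N5, triple on the left, is a double bond in the ring. No atom is lost, and no link between two atoms is cut outright. C6 is a stereocentre in the product, with hydrogen, methyl, O8 and N7 around it, and the product is drawn as one configuration at that centre. The energies are electronic, in the gas phase; a reaction energy is the difference between the separate, relaxed molecules of the two sides; the geometries come from B3LYP-D3(BJ)/def2-SVP and stay the same at both levels. This step's reaction energy reads -41.3 kcal/mol at B3LYP-D3(BJ)/def2-SVP and -46.1 kcal/mol at ωB97M-V/def2-TZVP; the shift is -4.8 kcal/mol. Within the class, over 77 counted steps, the median shift is -4.8 kcal/mol, with eight of ten between -6.4 kcal/mol and -3.9 kcal/mol; not among those counted, this step lies inside that span. Given a further step of the class, take 4.8 kcal/mol off the value at B3LYP-D3(BJ)/def2-SVP, and the result estimates that step's reaction energy at ωB97M-V/def2-TZVP, usually to within 1.6 kcal/mol, as far as that span reaches from the median; such a margin covers the move from one level to the other and says nothing of the error left at the second. On this step -41.3 kcal/mol less 4.8 kcal/mol gives -46.1 kcal/mol, which is the value computed at ωB97M-V/def2-TZVP to the tenth; if the 4.8 kcal/mol is left out, the gap comes to 4.8 kcal/mol.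

How often such an estimate holds was counted on some computed cases of the class; for further cases it may hold less often.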